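Note to self: structures first. As drawn in `[C:4](=[NH:6])=[CH2:8].[H]/N=[C:7](/C(N)=N\[H])[NH2:2]>>[H]/N=[C:7](/C(N)=N\[H])[CH2:8]/[C:4](=[N:6]/[H])[NH2:2]`, C7 carries the amino nitrogen N2, an imine nitrogen and the carbon of a second amidine unit, while C4 sits between the methylene end C8 and the imine nitrogen N6. A class here gathers steps in which the same bonds change; in this step a carbon-carbon bond forms, a carbon-nitrogen bond forms, a carbon-nitrogen bond breaks and a carbon-carbon double bond becomes a single bond; its fellow members are steps that start from two molecules, from a public data set, recomputed here. Of a structure only the changing bonds, and which of them have an atom in common, decide on membership; 10 non-hydrogen atoms is the largest member's size.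

The molecule holding C4 is ketenimine, `[CH2:8]=[C:4]=[NH:6]`: a chain of three heavy atoms with a double bond on each side of C4. N6 bears one hydrogen, C8 two. The molecule holding C7, `[H]/N=[C:7]([NH2:2])/C(N)=N\[H]`, is two amidine units linked carbon to carbon, and N2 bears two hydrogens. C8-C7 forms between the methylene end and the amidine carbon. C7-N2 breaks and C4-N2 forms: the amino group passes from C7 to C4. C8-C4 drops to a single bond. At the saddle point, four of the labelled atoms, C4, C7, C8 and N2, form a ring, and N6 lies outside it. The product is one open chain with C8 as a new methylene bridge between C7 and C4. C7 now bears its imine nitrogen, the other amidine carbon and C8; C4 bears N2 as its amino group, N6 as its imine nitrogen, and C8.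

Barriers from the separated molecules, in electronic energy, in the gas phase, on geometries optimised at B3LYP-D3(BJ)/def2-SVP. -7.3 kcal/mol: by so much this step's barrier moves from B3LYP/def2-SVP, 52.0 kcal/mol, to B3LYP-D3(BJ)/def2-SVP, 44.7 kcal/mol. Of its class 217 steps are computed alike: for them that move has a median of -7.1 kcal/mol, and eight of ten lie between -9.3 kcal/mol and -5.9 kcal/mol: this step lies inside that span. Take the barrier at B3LYP/def2-SVP of a next step computed alike and add the median of its class; the barrier at B3LYP-D3(BJ)/def2-SVP should lie within 2.2 kcal/mol of that: in the class itself that held for eight of ten or more of the steps. If nothing is added, this step's barrier at B3LYP/def2-SVP is 7.3 kcal/mol off the one at B3LYP-D3(BJ)/def2-SVP; once the median is added the distance is 0.2 kcal/mol (the sum: 44.9 kcal/mol): within the allowance. The 217 steps counted include this step.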